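The reactant `C[c:5]1[nH][n:9][c:8](N)[c:3]1N` is a five-membered ring of three carbons and two adjacent nitrogens. C5 carries a methyl group and is bonded to the ring nitrogen that bears a hydrogen. That nitrogen is bonded to N9. C8 stands next to N9 and carries an amino group, and C3, between C8 and C5, carries the second amino group. In the product `C[C@:5]12N[N:9]1[C:8](N)=[C:3]2N` the C5-N9 bond forms across the ring. C5 then has four single bonds and is a stereocentre. The new bond divides the ring into a three-membered ring of C5, the hydrogen-bearing nitrogen and N9, and a four-membered ring of C5, N9, C8 and C3. The one double bond that remains is drawn between C8 and C3.

From the structures one would expect a very costly step. The forecaster reasoned that the reactant gives up its cyclic delocalization, which the two amino groups were thought to support. It reasoned that the product adds two small fused rings, and it thought that the substituents would offer nothing to make up for this. The forecaster concluded that the product should stand high above the reactant, so the transition state should resemble the product. The forecaster pictured the motion as a single act of ring closure, so the path should have one saddle point and should hold no intermediate. For the barrier the forecaster thought of valence isomerizations of comparable rings and guessed accordingly.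

Two conventions come before the numbers: energies are given in electronic energy at B3LYP-D3(BJ)/def2-SVP in the gas phase, unless something else is named, and a barrier is counted from the minimum at the reactant end of the path. For the bonds, the charges are IAO charges and the bond orders are of Wiberg's kind, in the IAO basis.

The path is followed through the one new bond, beginning near the start of the stretch, where the contact between the methyl-bearing carbon and the nitrogen across the ring is the thing to look at: at 7% of the stretch of the path in which the bonds change the electronic energy at B3LYP-D3(BJ)/def2-SVP in the gas phase is 97.2 kcal/mol above the minimum at the reactant end of the path, with C5-N9 at 1.96 Å (bond order 0.25). Where does the saddle point lie? The calculation gives this answer: the transition state comes at 27% of the stretch of the path in which the bonds change. On the position, the blind forecast that the transition state would be late does not hold: judged by how far the bond changes have come, the transition state is central.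

Beyond the saddle point the same bond is the one to watch on the way to the bicyclic product. According to the calculation, at 77% of the stretch of the path in which the bonds change the electronic energy at B3LYP-D3(BJ)/def2-SVP in the gas phase is 90.8 kcal/mol above the minimum at the reactant end of the path, with C5-N9 at 1.65 Å (bond order 0.81). On the shape of the path, the blind forecast that the path would run in one stage holds: the path has a single stage.

How high is the summit? The calculation gives a 100.1 kcal/mol barrier in electronic energy above the minimum at the reactant end of the path at B3LYP-D3(BJ)/def2-SVP in the gas phase. Single-point energies on the same geometries give a 95.5 kcal/mol barrier in electronic energy above the minimum at the reactant end of the path at ωB97M-V/def2-TZVP//B3LYP-D3(BJ)/def2-SVP in the gas phase. On the height, the blind forecast of 80.0 kcal/mol for the barrier in electronic energy above the minimum at the reactant end of the path at B3LYP-D3(BJ)/def2-SVP in the gas phase came out 20.1 kcal/mol too low.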